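Here is what we have to make and break, on the board as `O=[C:8]([CH:5]=[N+:7]=[N-:9])[CH2:3]Cc1ccc(Cl)cc1>>[N:9]#[N:7].O=[C:8]=[CH:5][CH2:3]Cc1ccc(Cl)cc1`: C3-C5 has to form, and C3-C8 and C5-N7 have to break. C8-C5 rises to a double bond, and N7 and N9 leave as a molecule of nitrogen, joined by a triple bond. On the left, C3 is bonded to the carbonyl carbon C8. On the right, C3 is bonded to C5, which keeps its hydrogen, and C8 is left with its oxygen and C5. The step drawn here, read from left to right, is a Wolff rearrangement.

We optimise the saddle point and the minima on both sides at B3LYP-D3(BJ)/def2-SVP in the gas phase; the other levels on our board are single points on those structures. Two questions stand open. How high does this saddle point lie above the reactant, level by level? And how much energy separates the two sides of the step? Energies are given in electronic energy at B3LYP-D3(BJ)/def2-SVP in the gas phase, unless something else is named, and a barrier is counted from the reactant at its lowest located minimum.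

We begin with the level that supplied the structures, and there the calculation finds a barrier of 43.4 kcal/mol in electronic energy above the reactant at its lowest located minimum at B3LYP-D3(BJ)/def2-SVP in the gas phase. Now we keep the structures and change the level of theory. Next on the board comes a barrier of 41.1 kcal/mol in electronic energy above the reactant at its lowest located minimum at B3LYP/6-31G(d)//B3LYP-D3(BJ)/def2-SVP in the gas phase. One more change of level, on those structures again, and we write down a barrier of 48.4 kcal/mol in electronic energy above the reactant at its lowest located minimum at PBE0-D3(BJ)/def2-SVP//B3LYP-D3(BJ)/def2-SVP in the gas phase.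

Now the right-hand side of the board: `N#N` and `O=C=CCCc1ccc(Cl)cc1`, set against `[N-]=[N+]=CC(=O)CCc1ccc(Cl)cc1`. For this pair of sides the calculation has a reaction energy of -20.7 kcal/mol in electronic energy between the separate, relaxed molecules of the two sides at B3LYP-D3(BJ)/def2-SVP in the gas phase. The second entry in this column is a reaction energy of -24.1 kcal/mol in electronic energy between the separate, relaxed molecules of the two sides at B3LYP/6-31G(d)//B3LYP-D3(BJ)/def2-SVP in the gas phase. The third entry is a reaction energy of -17.4 kcal/mol in electronic energy between the separate, relaxed molecules of the two sides at PBE0-D3(BJ)/def2-SVP//B3LYP-D3(BJ)/def2-SVP in the gas phase.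

We return to the barrier and ask what separates each single-point level from the level of the structures. In electronic energy in the gas phase, the change from B3LYP-D3(BJ)/def2-SVP to B3LYP/6-31G(d)//B3LYP-D3(BJ)/def2-SVP lowers the barrier, counted from the reactant at its lowest located minimum, by 2.3 kcal/mol. For the remaining level, in electronic energy in the gas phase, the change from B3LYP-D3(BJ)/def2-SVP to PBE0-D3(BJ)/def2-SVP//B3LYP-D3(BJ)/def2-SVP raises the barrier, counted from the reactant at its lowest located minimum, by 5.0 kcal/mol. Outside that comparison, ωB97M-V/def2-TZVP, which benchmarks usually find more accurate, gives this step a barrier of 32.9 kcal/mol and a reaction energy of -31.8 kcal/mol on the same geometries.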